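Read from the drawn reaction, `CC[C:1]1=[CH:9][CH:5]=[CH:2]C1.CCOC(=O)[C:4]#[CH:7]>>CCOC(=O)[C:4]1=[CH:7][C@H:2]2C[C@:1]1(CC)[CH:9]=[CH:5]2`, C1 carries an ethyl group and C2 a hydrogen, and one ring methylene carbon links C1 to C2. On the other partner, C4 carries the ester group and C7 a hydrogen. The ethyl-bearing carbon therefore meets the ester-bearing carbon, and the two hydrogen-bearing ends meet each other. Two bonds form, C1-C4 and C2-C7. C9-C5 rises to a double bond, C1-C9 drops to a single bond, and C5-C2 drops to a single bond. C4-C7 is drawn triple on the left and double on the right. As drawn, from left to right, this step is a Diels-Alder reaction with an alkyne as the dienophile. Turning an acyl group about its bond to the alkyne carbon can give more than one saddle point, and only one of them is given here, so its barrier is not shown to be the lowest; in a check of twelve reactions of ester and ketone alkynes (b3lyp-d3bj with def2-svp, three starts each, one group turned) two or three were found, the next about as high as the lowest on ten.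

The saddle point and the minima on both sides were optimised at B3LYP-D3(BJ)/def2-SVP in the gas phase, and each further level is a single point on those structures. At the saddle point the reacting atoms form a ring of six atoms. How high is the barrier to these bond changes, and how far does its number differ from level to level? What follows is electronic energy at B3LYP-D3(BJ)/def2-SVP in the gas phase, with each barrier counted from the separated molecules, wherever nothing else is named. The optimised saddle point carries a 7.1 kcal/mol barrier in electronic energy above the separated molecules at B3LYP-D3(BJ)/def2-SVP in the gas phase.

A single point on these structures yields an 11.4 kcal/mol barrier in electronic energy above the separated molecules at M06-2X/6-31G(d)//B3LYP-D3(BJ)/def2-SVP in the gas phase. The next single point yields a 7.9 kcal/mol barrier in electronic energy above the separated molecules at PBE0-D3(BJ)/def2-TZVP//B3LYP-D3(BJ)/def2-SVP in the gas phase. Two levels then share one functional and differ in basis set. The first of them yields a 12.0 kcal/mol barrier in electronic energy above the separated molecules at ωB97X-D/def2-SVP//B3LYP-D3(BJ)/def2-SVP in the gas phase. The second yields a 15.3 kcal/mol barrier in electronic energy above the separated molecules at ωB97X-D/def2-TZVP//B3LYP-D3(BJ)/def2-SVP in the gas phase.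

What energy separates the two sides of the step? The optimised minima give a -41.8 kcal/mol reaction energy in electronic energy between the separate, relaxed molecules of the two sides at B3LYP-D3(BJ)/def2-SVP in the gas phase. Taken in the same order, the single points begin with a -44.7 kcal/mol reaction energy in electronic energy between the separate, relaxed molecules of the two sides at M06-2X/6-31G(d)//B3LYP-D3(BJ)/def2-SVP in the gas phase. Next comes a -44.9 kcal/mol reaction energy in electronic energy between the separate, relaxed molecules of the two sides at PBE0-D3(BJ)/def2-TZVP//B3LYP-D3(BJ)/def2-SVP in the gas phase. The pair that shares a functional gives a -47.1 kcal/mol reaction energy in electronic energy between the separate, relaxed molecules of the two sides at ωB97X-D/def2-SVP//B3LYP-D3(BJ)/def2-SVP in the gas phase. Its second member gives a -39.7 kcal/mol reaction energy in electronic energy between the separate, relaxed molecules of the two sides at ωB97X-D/def2-TZVP//B3LYP-D3(BJ)/def2-SVP in the gas phase.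

How far does each barrier stand from the value on the level of the geometry? Beginning with the first single point, from B3LYP-D3(BJ)/def2-SVP to M06-2X/6-31G(d)//B3LYP-D3(BJ)/def2-SVP the barrier, counted from the separated molecules, rises by 4.3 kcal/mol; both barriers are in electronic energy in the gas phase. For the next level in the sequence, from B3LYP-D3(BJ)/def2-SVP to PBE0-D3(BJ)/def2-TZVP//B3LYP-D3(BJ)/def2-SVP the barrier, counted from the separated molecules, moves by 0.8 kcal/mol: the two values count as about the same; both barriers are in electronic energy in the gas phase. Turning to the pair that shares a functional, from B3LYP-D3(BJ)/def2-SVP to ωB97X-D/def2-SVP//B3LYP-D3(BJ)/def2-SVP the barrier, counted from the separated molecules, rises by 4.9 kcal/mol; both barriers are in electronic energy in the gas phase. For the second member of that pair, from B3LYP-D3(BJ)/def2-SVP to ωB97X-D/def2-TZVP//B3LYP-D3(BJ)/def2-SVP the barrier, counted from the separated molecules, rises by 8.2 kcal/mol; both barriers are in electronic energy in the gas phase.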